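I take nothing on trust; the drawings come before any claim. `C[C:7](O)=[O:5].C[CH:12](N)N>>C[C:7](O)([OH:5])[C:12](C)(N)N` is the first reaction and `CC1(O)N[C:8](C)(C)[CH:4]1[OH:9]>>CC(O)(N[CH:8](C)C)[CH:4]=[O:9]` is the second reaction.

Two separate molecules go into the first reaction. One is acetic acid, `C[C:7](O)=[O:5]`: a methyl group and a hydroxyl group on the carbonyl carbon C7, which is double-bonded to O5. The other is a geminal diamine, `C[CH:12](N)N`: its carbon C12 bears a methyl group, two amino groups and the hydrogen H12. A name settles nothing, and the atoms have to be followed one by one. In `C[C:7](O)([OH:5])[C:12](C)(N)N` C7 still carries its methyl group and its old hydroxyl group, but it is now tied to C12, and O5 holds the former H12. C12 keeps its methyl group and both amino groups and has given up its hydrogen. Reading the two sides against each other gives the list of changes. C12-C7 forms, and it is the bond that joins the two molecules into one. H12-O5 forms, and C7 ends with two hydroxyl groups. C12-H12 breaks. C7-O5 drops to a single bond. Two bonds form and one breaks. What stands at the end and was absent at the start is a carbon-carbon link between a carbon with two hydroxyl groups and a carbon with two amino groups; what is gone is the carbonyl group. The hydrogen passes from C12 to O5 in the same step, and the reacting atoms C12, H12, O5 and C7 form a ring of four atoms at the saddle point. How much does it take to bring acetic acid and the diamine to the four-atom ring?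

The first reaction's barriers are counted from the separated molecules, the second's from the minimum at the reactant end of the path; all stand at ωB97M-V/def2-TZVP on geometries from B3LYP-D3(BJ)/def2-SVP in the gas phase. Zero-point and thermal terms come from a frequency calculation at B3LYP-D3(BJ)/def2-SVP, at 298.15 K. From electronic energy to free energy, the first reaction's barrier in kcal/mol reads 78.6 (electronic energy), 76.0 (zero-point energy added), 75.6 (enthalpy), 88.5 (free energy, harmonic, 1 atm), 86.9 (free energy, low modes after Grimme, 1 M).

The second reaction takes one molecule, `CC1(O)N[C:8](C)(C)[CH:4]1[OH:9]`. It is a ring of four atoms, three carbons and one nitrogen. Going round the ring: C8 bears two methyl groups; C4 bears one hydrogen and the hydroxyl group made of O9 and H9; the third carbon bears a methyl group and a hydroxyl group of its own; the nitrogen links that carbon to C8. The product, `CC(O)(N[CH:8](C)C)[CH:4]=[O:9]`, is again one molecule, and the ring is gone. C8-C4 breaks, and the ring opens there. O9-H9 breaks and C8-H9 forms: the hydroxyl hydrogen ends on C8, which becomes the middle carbon of an isopropyl group on nitrogen. C4-O9 rises to a double bond, and C4, with its one hydrogen, is an aldehyde carbon. One bond forms and two break. The carbon with the methyl and hydroxyl groups, and its bonds to nitrogen and to C4, come through untouched. The reacting atoms C8, H9, O9 and C4 form a ring of four atoms at the saddle point. One molecule goes in and is one structure at its saddle point.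

The second reaction's barrier in kcal/mol: electronic energy 79.6; with zero-point energy 75.5; enthalpy 75.6; free energy (harmonic, 1 atm) 75.3; free energy (low modes after Grimme, 1 M) 75.4. Moving the standard state from 1 atm to 1 M lowers the free-energy barrier by 1.9 kcal/mol at 298.15 K (RT ln 24.46) where two molecules become one saddle point, as in the first reaction, and leaves it as it is where one species goes in, as in the second reaction. What is left of the last step once the standard state is set aside, +0.3 in the first reaction and +0.1 kcal/mol in the second, is the low modes' treatment after Grimme.

Now the two drawings side by side, read for what they share. In both a hydrogen changes partners between a carbon and an oxygen, and in both a carbon-carbon bond and a carbon-oxygen double bond are involved. The directions are opposite. In the first reaction the hydrogen goes from carbon to oxygen, a carbon-carbon bond is made and a carbonyl group is used up. In the second reaction the hydrogen goes from oxygen to carbon, a carbon-carbon bond is cut and a carbonyl group appears. In both the reacting atoms are two carbons, one oxygen and one hydrogen, in a ring of four atoms at the saddle point. The differences do not stop there: the first reaction has an acid and two amino groups and no ring in any drawn molecule, the second reaction has a cyclic amine with two hydroxyl groups, and the two share no molecule. Counting what goes in, the first reaction starts from two molecules, the second reaction from one; in both a hydrogen is among the atoms whose bonds form or break.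

Taking acetic acid with the diamine and then the ring that opens, from enthalpy to free energy (harmonic, 1 atm) the first reaction's barrier shifts by +12.9 and the second reaction's by -0.3 kcal/mol; 13.2 kcal/mol lies between the two steps, and the higher one is the first reaction's. Acetic acid and the diamine, two molecules at the start, are one structure at the saddle point where C12-C7 forms. The first reaction: translation +10.8, rotation +5.9, vibrations -3.8 kcal/mol: together the step of +12.9 kcal/mol from enthalpy to free energy (harmonic, 1 atm). The cyclic amine is one molecule at the start and still one structure at its saddle point. Of the second reaction's step of -0.3 kcal/mol from enthalpy to free energy (harmonic, 1 atm), translation gives 0.0, rotation 0.0, the vibrations -0.3 kcal/mol. With two molecules going in on one side and one on the other, translation and rotation, the motion of whole molecules, move the first reaction's barrier by +16.7 and the second reaction's by 0.0 kcal/mol: in the first reaction the vibrations give back a part of what the lost motion costs. Checked against other cases, as in 100 of 100 pairs of this kind, the reaction from two molecules has the higher step from enthalpy to free energy. Two molecules that move and turn freely become one structure at the saddle point; motions of whole molecules become vibrations, entropy is lost, and at 298.15 K that loss raises the free-energy barrier. Between the joining of two molecules and the opening of a ring, the step that moves the barrier most is the step from enthalpy to free energy (harmonic, 1 atm) in the first reaction (+12.9 kcal/mol) and the step from electronic energy to electronic energy with zero-point energy in the second (-4.1 kcal/mol). Across the pair, one hydrogen passing to oxygen and one passing to carbon, in electronic energy the two barriers lie within 1.0 kcal/mol of each other; in free energy (low modes after Grimme, 1 M) the first reaction's is the higher by 11.5 kcal/mol.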